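`c1(ccc(C(O[C@@H]2[C@@H](OC)C(O[C@@H](Oc3c(C)c4c(cc3)c(cc(o4)=O)[CH2:3][N:6]3[CH2:4][CH2:5][NH:2][C@H:9]([c:7]4ccccc4)[CH2:8]3)[C@@H]2O)(C)C)=O)[nH]1)C`

Look first at what hangs on the ring: a phenyl group C7 on C9, a methylene C3 on N6 that leads out to the coumarin, and a lone hydrogen H2 on N2. The sugar and its pyrrole ester sit far out along the coumarin.

`c1(ccc(C(O[C@@H]2[C@@H](OC)C(O[C@@H](Oc3c(C)c4c(cc3)c(cc(o4)=O)[CH2:3][N:6]3[CH2:4][CH2:5][NH:2][C@H:9]([c:7]4ccccc4)[CH2:8]3)[C@@H]2O)(C)C)=O)[nH]1)C`

What moves here? It is the ring C4-C5-N2-C9-C8-N6, closed by the bond N6-C4. The motion is a piperazine ring leaving its chair. How was that motion followed? The neural network potential OrbMol v2 gave the coordinates and energies.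

Given only the drawing and the motion, the forecaster reasoned that the ring began in its best arrangement and that leaving it forced the ring torsions through eclipsed geometries, and this strain set the barrier. A saturated carbocycle of the same size served as the yardstick, and the two nitrogens were judged roughly to cancel against it, their lone pairs removing some eclipsing while their shorter carbon-nitrogen bonds tightened the ring. N6 and N2 were thought able to flatten a little near the transition region for some relief, and the hydrogen on N2 was taken to add little hindrance. The phenyl on C9 counted as the main penalty, with its torsion against the bonds to C8 and N2 tightening and a flagpole-like clash with C3 in view, yet the forecaster reckoned the twist form could seat both pseudo-equatorially and keep that cost small. The twist-boat was seen to lose the staggered arrangement and gain strain, perhaps winning a little back through contact of the phenyl with the nitrogen lone pair or the hydrogen on N2. The sugar and pyrrole were set aside as spectators, with dispersion against the coumarin perhaps nudging the energies. The forecaster therefore committed to a barrier at about the carbocycle value and an endpoint well above the start yet under that barrier.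

Where does the calculation begin? In the chair, H2 on N2 is equatorial, C7 on C9 is equatorial and C3 on N6 is equatorial. From the chair the ring passes to a twist-boat. Now watch the two ring nitrogens. In the chair the total of the bond angles around N6 is about 335°, at the saddle point 335°, in the twist-boat about 340°. The angle sum at N2 goes from about 330° in the chair to 342° at the transition state and to about 330° in the twist-boat.

What does the passage cost? The scale is gas-phase electronic energy, from the first minimum. The path crosses a saddle point 11.0 kcal/mol above the start. The path began from one initial conformer. The forecast of 10.8 kcal/mol for the barrier was 0.2 kcal/mol too low.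

And where does the step end? The end lies 6.6 kcal/mol above the start. On end minus start the forecaster named 6.5 kcal/mol, which is 0.1 kcal/mol too low. The twist-boat sits behind a return barrier of 4.4 kcal/mol.

What stands behind these energies? The potential was built to copy ωB97M-V with def2-TZVPD. And what comes after the twist-boat? The other chair lies beyond this step and was left out.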